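In the step `N[CH2:9][CH:7]=[C:8]=O>>N/[CH:9]=[CH:7]/[CH:8]=O`, an amino group sits on the methylene carbon C9, and next to it stands C7, a ketene carbon that bears one hydrogen and is double-bonded to C8, which in turn is double-bonded to oxygen. The class of this step gathers steps that start from one molecule, drawn from a public data set and recomputed alike, in each of which, as here, a carbon-hydrogen bond forms, a carbon-hydrogen bond breaks, a carbon-carbon single bond becomes a double bond and a carbon-carbon double bond becomes a single bond. In the steps of one class the same bonds change and the same ones share an atom; the members have at most 8 non-hydrogen atoms. The reactant is a ketene with an aminomethyl substituent on C7: three carbons in an open chain, with nitrogen at the C9 end and oxygen at the C8 end. C9 carries two hydrogens, and one of them is H9, the hydrogen that changes its partner. C8 carries no hydrogen as drawn. The C9-H9 bond breaks and the C8-H9 bond forms, a shift of H9 between the two carbons that flank C7. C9-C7 rises to a double bond, and C7-C8 drops to a single bond. At the saddle point the reacting atoms C9, C7, C8 and H9 form a ring of four atoms. The product is an open-chain aldehyde: C8 now bears the former H9 and the carbonyl oxygen, and the new double bond C9-C7, drawn trans, joins a carbon bearing the amino group and one hydrogen to C7, which bears the aldehyde carbon and one hydrogen. The geometries come from B3LYP-D3(BJ)/def2-SVP; the barriers, electronic energies in the gas phase, count from the minimum at the reactant end of the path. 50.9 kcal/mol at M06-2X/def2-TZVP, 49.9 kcal/mol at ωB97M-V/def2-TZVP: this step's barrier moves by -1.0 kcal/mol between the two. The class's own record, 194 steps computed alike: a median move of -1.3 kcal/mol, eight of ten from -1.9 kcal/mol to -0.7 kcal/mol: this step lies inside that span. For a next step computed alike expect the barrier at ωB97M-V/def2-TZVP within 0.6 kcal/mol of its barrier at M06-2X/def2-TZVP plus the class's median: of the steps counted, eight of ten or more bear that out. Taken as it is, this step's barrier at M06-2X/def2-TZVP misses the one at ωB97M-V/def2-TZVP by 1.0 kcal/mol; adding the median gives 49.6 kcal/mol and leaves 0.3 kcal/mol: within the allowance. This step is one of the 194 steps counted.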